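In `C1CCc2c(cccc2)N(C(=O)c2ccc(CNC(N(C[CH:7]=[CH2:6])c3c(=O)[nH]cc[c:8]3)=O)c(C)c2)C1` the unpaired electron is drawn on C8, a carbon of the pyridone ring. The neighbouring ring carbon bears the urea nitrogen. That nitrogen also carries the allyl group, with C7 as the inner alkene carbon and C6 as the terminal methylene end. The step as drawn is `O=C(N1c2ccccc2CCCC1)c1ccc(c(C)c1)CNC(=O)N(c1c([nH]cc[c:8]1)=O)C[CH:7]=[CH2:6]>>N1(c2[c:8]([CH2:6][CH:7]C1)cc[nH]c2=O)C(NCc1ccc(cc1C)C(=O)N1CCCCc2ccccc12)=O`. The step is a closure of a six-membered ring by an aryl radical at an allyl group. C6-C8 forms and C6-C7 drops to a single bond. In the product the unpaired electron is drawn on C7.

From the structures one would expect a very reactive aryl radical to attack easily at the unsubstituted terminus. The forecaster reasoned that swapping a pi bond for a strong sigma bond should release much energy. It expected an early transition state with the alkene only slightly stretched. The forecaster argued that the short tether would make the allyl arm fold and rotate before C6 could reach the radical lobe. It judged that freezing the rotations of that arm would add to the barrier in free energy. The forecaster assumed a separation like those of early aryl radical additions, and it reasoned that the folding would do little to shorten it.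

What do the bonds look like in the calculation? For the bond between the two alkene carbons, the optimised structures show a C6-C7 length of 1.32 Å at the reactant end of the path, C6-C7 measuring 1.35 Å at the transition state and C6-C7 measuring 1.49 Å at the path's product end. The ring-closing contact appears with C6-C8 of length 2.30 Å at the transition state and C6-C8 measuring 1.51 Å at the product end. The blind forecast of 2.32 Å for C6-C8 in the transition state came out 0.02 Å too long.

How high is the step? For the energies, barriers count from the path's first minimum, in gas-phase free energy (low modes treated after Grimme, 1 atm and 298 K). Both energies and geometries were computed with OrbMol v2, which is a neural network potential. The calculation puts the step at a 4.6 kcal/mol barrier. The blind forecast of 9.5 kcal/mol for the barrier came out 4.9 kcal/mol too high. The balance of the step is a reaction energy that comes to -37.1 kcal/mol from start to end of the path. The barrier comes from a single initial conformer. The potential approximates ωB97M-V/def2-TZVPD.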